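Which bonds change in the step `C[C:5](C[C:8](O)=[O:4])([C:3]#N)[OH:9]>>C[C:5](C[C:8](O)([OH:4])[C:3]#N)=[O:9]`, how high is its barrier, and where does that barrier stand among the steps of its kind?

A carbon-carbon bond forms, a hydrogen-oxygen bond forms, a carbon-carbon bond breaks, a hydrogen-oxygen bond breaks, a carbon-oxygen single bond becomes a double bond and a carbon-oxygen double bond becomes a single bond: this step and the other members of its class, steps that start from one molecule, taken from two public data sets and computed anew, share this pattern of bonds.

The class takes in which changing bonds share an atom and leaves out all else in a structure; in size the members go up to 10 non-hydrogen atoms.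

C8-C3 and O4-H9 have to be made, and C5-C3 and O9-H9 have to be broken. The reactant is an open-chain carboxylic acid, and its two reacting carbons, C5 and C8, are joined through one methylene group. C5 has four neighbours and no hydrogen: a methyl group, that methylene group, the hydroxyl oxygen O9 with its hydrogen H9, and C3, the carbon of the cyano group. C8 is the acid carbon, and it bears the carbonyl oxygen O4 and a hydroxyl group. The cyano group leaves C5 and is bound to C8 in the product, while H9 passes from O9 to O4. C5-O9 rises to a double bond, and C8-O4 drops to a single bond. At the saddle point the reacting atoms C5, C3, C8, O4, H9 and O9 form a ring of six atoms. The product is a ketone at C5, and its new carbon centre C8 carries two hydroxyl groups and the cyano group, a geminal diol.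

Gas phase, electronic energies, barriers from the minimum at the reactant end of the path; the geometries come from B3LYP-D3(BJ)/def2-SVP.

From B3LYP/def2-SVP to B3LYP-D3(BJ)/def2-SVP this step's barrier goes from 54.5 kcal/mol to 53.3 kcal/mol: by -1.2 kcal/mol.

For that change the class's median is -0.9 kcal/mol over 178 steps computed alike; eight of ten lie between -1.9 kcal/mol and 0.0 kcal/mol; this step lies inside that span.

The class moves by -0.9 kcal/mol in the median, by less than its allowance; on a single step the median may help or not; for a next step of this class computed alike, add the class's median to its barrier at B3LYP/def2-SVP and allow 1.0 kcal/mol either way for the barrier at B3LYP-D3(BJ)/def2-SVP: it held in eight of ten or more of these steps.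

This step's own barriers, 54.5 kcal/mol at B3LYP/def2-SVP and 53.3 kcal/mol at B3LYP-D3(BJ)/def2-SVP, differ by 1.2 kcal/mol; with the median added the sum reads 53.6 kcal/mol and misses by 0.3 kcal/mol: within the allowance.

This step belongs to the 178 steps counted.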